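All that lay open to view was the drawn reaction: `C1[C@H]2C[C@H]3O[C@]1([N:7]1CCCCC1)C[C@@H](c1c2cccc1)C3.C[CH2:2][Br:1]>>C1[N+:7]([CH2:2]C)([C@]23C[C@H]4C[C@H](C[C@@H](C2)c2c4cccc2)O3)CCCC1.[Br-:1]`. The forecaster also saw that N7-C2 forms and C2-Br1 breaks; to the forecaster every number of the calculation was unknown. The step is a displacement of halide from an alkyl halide by a tertiary amine. N7 stands in a six-membered piperidine ring and is bonded to a cage carbon that also bears the ring oxygen. C2 is the methylene carbon of the bromoethane, bonded to a methyl group and to Br1. In the product N7 carries four carbon substituents and a formal positive charge, and Br1 is a separate bromide anion.

The forecaster reasoned that two neutral reactants giving separated charges should make a costly step. It reasoned that N7 should reach C2 with difficulty, being bonded to a fully substituted carbon of the rigid cage. The forecaster thought that the neighbouring ring oxygen would make N7 a little less nucleophilic than a simple tertiary amine. The methyl group on C2 was thought to add further obstruction at the carbon under attack. The forecaster concluded that all of this should raise the barrier. The forecaster expected a strong stretch of C2-Br1 at the transition state. The forecaster judged that the obstruction around N7 and C2 should keep N7-C2 long compared with the final bond.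

What does the calculation give for the barrier and for the two bonds? Both geometries and energies were produced by a neural network potential named OrbMol v2. Throughout, gas-phase free energy (Grimme's treatment of low modes, 298 K, 1 atm) is meant, counted from the partners' complex, where nothing else is named. This step has a barrier that comes to 36.8 kcal/mol. The blind guess of 33.0 kcal/mol for the barrier came out 3.8 kcal/mol too low. The barrier belongs to one starting conformer.

Turning to the geometry, the optimised saddle point shows an angle N7-C2-Br1 of 158° in the transition state. For the next quantities, bond orders (Wiberg) and charges come from GFN2-xTB. In charge terms, the substrate has given up charge at the saddle point, and the bromoethane has taken up charge at the saddle point. The two changing bonds show a bond order of 0.37 for N7-C2 in the transition structure and a bond order of 0.49 for C2-Br1.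

The nitrogen side of the saddle point shows N7-C2 of length 2.01 Å in the transition structure. The guess of 2.08 Å for N7-C2 was 0.07 Å too long. Beside it stands N7-C2 measuring 1.52 Å at the product end. The carbon-bromine side appears with a C2-Br1 length of 1.96 Å in the path's first minimum and C2-Br1 measuring 2.58 Å at the saddle point. On that stretch, the forecast of 2.58 Å for C2-Br1 turned out right to the printed digit. The potential imitates ωB97M-V/def2-TZVPD.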